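Start with what you can read off the drawing: `C[C:2]([CH:6]=[CH2:9])=[CH2:1].Clc1ccccc1[CH:7]=[O:4]>>C[C:2]1=[CH:6][CH2:9][O:4][C@H:7](c2ccccc2Cl)[CH2:1]1`. In the diene, C2 carries a methyl group and stands next to the methylene end C1. C6 carries only hydrogen and leads to the other methylene end, C9. In the aldehyde, C7 carries a benzene ring with a chlorine on the ring position next to the point of attachment. The step drawn here, read from left to right, is a hetero-Diels-Alder reaction of a diene with a heterodienophile.

Which bonds change? C1-C7 forms and C9-O4 forms, so the product has a six-membered ring containing O4. C1-C2, C6-C9 and C7-O4 drop to single bonds, and C2-C6 rises to a double bond.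

How high should the barrier be? The forecaster reasoned that a carbonyl was a reluctant partner for a plain hydrocarbon diene. It reasoned that the orbital match was poor. It expected the aldehyde to lose its conjugation with the ring as C7 pyramidalized. The barrier should then stand noticeably above that of an all-carbon case.

And the reaction energy? The forecaster reasoned that trading two pi bonds for two sigma bonds was downhill. It expected the strong carbonyl pi bond and the lost conjugation to eat into that gain. The step should be clearly exothermic, but it should release far less than a purely hydrocarbon case.

So what does the calculation say? Fix the terms first: what follows is electronic energy at ωB97M-V/def2-TZVP on geometries from B3LYP-D3(BJ)/def2-SVP in the gas phase, with each barrier counted from the separated molecules, wherever nothing else is named. The saddle point carries a barrier of 21.2 kcal/mol at ωB97M-V/def2-TZVP//B3LYP-D3(BJ)/def2-SVP in the gas phase, in electronic energy, above the separated molecules. The blind forecast of 31.0 kcal/mol for the barrier in electronic energy above the separated molecules at ωB97M-V/def2-TZVP//B3LYP-D3(BJ)/def2-SVP in the gas phase was 9.8 kcal/mol too high.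

What happens if you move the starting point? Count from the other zero and you have a barrier of 25.3 kcal/mol at ωB97M-V/def2-TZVP//B3LYP-D3(BJ)/def2-SVP in the gas phase, in electronic energy, above the complex of the two partners. Now check the gap at the geometry's own level: counted from the complex of the two partners the barrier in electronic energy at B3LYP-D3(BJ)/def2-SVP in the gas phase is 6.0 kcal/mol higher than counted from the separated molecules. Keep basis-set superposition in mind: with a double-zeta basis, partners that sit close use each other's basis functions, so the complex and the saddle point both come out a few kcal/mol too low relative to the separated molecules.

What if you keep the structures and change the level? Level after level on the same structures (the saddle point and the minima on both sides, from B3LYP-D3(BJ)/def2-SVP), the barrier in electronic energy above the separated molecules in the gas phase reads 15.8 kcal/mol at B3LYP-D3(BJ)/def2-SVP, 19.1 kcal/mol at ωB97X-D/def2-SVP, 22.8 kcal/mol at ωB97X-D/def2-TZVP and 21.2 kcal/mol at ωB97M-V/def2-TZVP. In the first comparison, from B3LYP-D3(BJ)/def2-SVP to ωB97X-D/def2-SVP//B3LYP-D3(BJ)/def2-SVP the barrier, counted from the separated molecules, rises by 3.3 kcal/mol; both barriers are in electronic energy in the gas phase. In the second, from B3LYP-D3(BJ)/def2-SVP to ωB97X-D/def2-TZVP//B3LYP-D3(BJ)/def2-SVP the barrier, counted from the separated molecules, rises by 7.0 kcal/mol; both barriers are in electronic energy in the gas phase.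

And the medium? Going from the gas phase to a conductor-like polarizable continuum model of acetonitrile at B3LYP-D3(BJ)/def2-SVP, in electronic energy, raises the barrier, counted from the separated molecules, by 1.1 kcal/mol. In the next comparison, going from the gas phase to the SMD (solvation model based on density) continuum model of acetonitrile at B3LYP-D3(BJ)/def2-SVP, in electronic energy, moves the barrier, counted from the separated molecules, by 0.8 kcal/mol: the two values count as about the same. Staying with continuum models, going from the gas phase to a conductor-like polarizable continuum model of toluene at B3LYP-D3(BJ)/def2-SVP, in electronic energy, moves the barrier, counted from the separated molecules, by 0.6 kcal/mol: the two values count as about the same. Finally, going from the gas phase to the SMD (solvation model based on density) continuum model of toluene at B3LYP-D3(BJ)/def2-SVP, in electronic energy, moves the barrier, counted from the separated molecules, by 1.0 kcal/mol: the two values count as about the same.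

Where does the step lead? The step shows a -27.3 kcal/mol reaction energy at ωB97M-V/def2-TZVP//B3LYP-D3(BJ)/def2-SVP in the gas phase, in electronic energy, between the separate, relaxed molecules of the two sides. The blind forecast of -18.0 kcal/mol for the reaction energy in electronic energy between the separate, relaxed molecules of the two sides at ωB97M-V/def2-TZVP//B3LYP-D3(BJ)/def2-SVP in the gas phase was 9.3 kcal/mol too high. The path shows a -18.5 kcal/mol reaction energy at ωB97M-V/def2-TZVP//B3LYP-D3(BJ)/def2-SVP in the gas phase, in electronic energy, between the minima at the two ends of the path. The geometry's own level gives a -15.7 kcal/mol reaction energy at B3LYP-D3(BJ)/def2-SVP in the gas phase, in electronic energy, between the minima at the two ends of the path.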